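What has to happen in `C/[N+:1]([CH2-:6])=[CH:2]/C#N.O=[N+]([O-])[CH:5]=[CH2:9]>>C[N:1]1[CH2:6][C@H:5]([N+](=O)[O-])[CH2:9][C@@H:2]1C#N`, and how high is the barrier of that step?

Start with the bonds. C2-C9 has to form, C6-C5 has to form, and C9-C5 and N1-C2 each drop to a single bond. Those are the changes you can read straight off the drawing, and no connection between atoms is lost outright: every atom of both partners stays in the product.

Now take each partner in turn. In the left-hand molecule N1 carries a formal positive charge and a methyl group. It has a double bond to C2, and C2 bears one hydrogen and the cyano group. Its third neighbour is C6, a methylene end with a formal negative charge. So this molecule offers a chain of three atoms, C6, N1 and C2, and its two outer carbons are the ones that take on new bonds. The right-hand molecule is nitroethene: C5 bears the nitro group and one hydrogen, and C9 is a methylene end joined to C5 by the double bond.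

Next, pair the ends. The labels send C9 to C2 and C5 to C6. The carbon with the nitro group ends up joined to the carbon that carried the negative charge, and the methylene end ends up joined to the carbon with the cyano group. Walk round the product and you pass N1, C6, C5, C9 and C2 and return to N1: a five-membered ring of one nitrogen and four carbons. The methyl group stays on N1, the nitro group on C5 and the cyano group on C2, so the two groups on carbon stand on ring atoms with C9 between them. C5 and C2 each carry four different neighbours, and the drawing fixes a configuration at both. The formal charges on N1 and C6 are gone in the product as drawn, and the nitro group keeps its own.

The transition state of this step is the exo one.

No structure was relaxed in a solvent: each number there rests on single points at the gas-phase geometries and is set against the gas phase; energies are electronic, at B3LYP-D3(BJ)/def2-SVP, the barrier counted from the complex of the two partners; 0.5 kcal/mol or less counts as about the same.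

The calculation gives this step a barrier of 1.8 kcal/mol in the gas phase.

In the conductor-like model acetonitrile lowers the barrier by 1.4 kcal/mol and toluene lowers it by 0.7 kcal/mol.

In SMD acetonitrile lowers the barrier by 1.0 kcal/mol and toluene lowers it by 0.2 kcal/mol: the second counts as about the same as in the gas phase.

For each solvent the two continuum models, the conductor-like one and SMD, give barriers within 0.5 kcal/mol of each other.

Charges are IAO charges.

The labelled atoms are N1, the nitrogen with the methyl group, C2 and C6, the carbons on either side of it, and C5 and C9, the two carbons of the double bond that bears the nitro group; at them C2-C9 and C6-C5 form and C9-C5 and N1-C2 each drop to a single bond.

The labelled atoms bear about as much charge, whatever its sign, at the transition state as at the reactant end of the path.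

In every 100 steps computed alike whose labelled atoms bear about as much charge, signs aside, at the transition state, acetonitrile in the conductor-like model lowers the barrier in 51, raises it in 16 and leaves it about the same in 33: this step belongs to the 51 with the lower barrier; in SMD acetonitrile lowers this step's barrier.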